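I start with the drawing: `C=C[N:5]=[N+:8]=[N-:7].COC(=O)C[C:3]#[CH:9]>>C=C[n:5]1[n:8][n:7][cH:9][c:3]1CC(=O)OC`. On the left, N5 carries the vinyl group and a double bond to N8. N8 stands in the middle of the nitrogen chain and bears the formal positive charge. N7 stands at the open end and bears the formal negative charge. In the second reactant, C3 and C9 share the triple bond. C3 is the inner alkyne carbon. It carries a methylene group, and that methylene carries the methyl ester. The carbonyl carbon of the ester lies two bonds from C3. C9 is the terminal alkyne carbon and carries one hydrogen.

As drawn, from left to right, this step is a 1,3-dipolar cycloaddition of an azide to an alkyne.

Two bonds form: N5-C3 and N7-C9. N8 takes part in neither of them. The product holds a five-membered ring with three nitrogens in a row and two carbons. The vinyl group stays on N5 and stands outside the ring. The ester arm stays on C3 and stands outside the ring too. The hydrogen stays on C9.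

Now I need energies and bond orders. What follows is electronic energy at B3LYP-D3(BJ)/def2-SVP in the gas phase, with each barrier counted from the complex of the two partners, wherever nothing else is named. Bond orders are Wiberg bond orders in the IAO basis and charges are IAO charges.

I watch two pairs of atoms along the path: N5 with C3, and N7 with C9. Once 25% of the stretch of the path in which the bonds change lies behind, the electronic energy at B3LYP-D3(BJ)/def2-SVP in the gas phase has come to 18.8 kcal/mol above the complex of the two partners; N5-C3 measures 2.30 Å (bond order 0.20), N7-C9 measures 2.16 Å (0.27).

Where does the transition state lie? The transition state comes at 30% of the stretch of the path in which the bonds change.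

How high is that point? The calculation finds a 19.2 kcal/mol barrier at B3LYP-D3(BJ)/def2-SVP in the gas phase, in electronic energy, above the complex of the two partners. Right beside it stands a 24.5 kcal/mol barrier at ωB97M-V/def2-TZVP//B3LYP-D3(BJ)/def2-SVP in the gas phase, in electronic energy, above the complex of the two partners.

How far have the bond changes come at the transition state? Judged by how far the bond changes have come at the transition state, 23% on average (under 40% early, over 60% late), the transition state is early; the per cent of the stretch says where it lies on the way, which is another measure.

I commit to one plain statement on the shape of the path. Along the path the bonds change in one stage.

Then I read N5-C3 and N7-C9 again, at a point near the close of the stretch. Once 98% of the stretch of the path in which the bonds change lies behind, the electronic energy at B3LYP-D3(BJ)/def2-SVP in the gas phase has come to 52.6 kcal/mol below the complex of the two partners; N5-C3 measures 1.50 Å (bond order 1.12), N7-C9 measures 1.38 Å (1.28).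

The path goes on beyond the point at 98% of that stretch: the energy there is still 13.1 kcal/mol above the minimum at the product end of the path. For the whole step the calculation gives a reaction energy of -65.7 kcal/mol at B3LYP-D3(BJ)/def2-SVP in the gas phase, in electronic energy, between the minima at the two ends of the path.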